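Exam question: for `C[C:4](=[CH2:2])[CH2:3][S@:5](C)=[N:1]C(=O)c1ccc(F)cc1>>C[C:4]([CH2:2][N:1](C(=O)c1ccc(F)cc1)[S:5]C)=[CH2:3]`, follow the bonds from the reactant end of the path to the product end, and state how high the barrier is, where the transition state lies and in what order the bonds change.

At the reactant end, S5 has three neighbours: a methyl group, N1 and C3. N1 is doubly bonded to S5 as drawn and also carries a benzoyl group, whose ring has a fluorine atom para to the carbonyl. C3 is a methylene joined to S5 and to C4. C4 bears a methyl group and is doubly bonded to C2, a terminal methylene. The chain therefore runs N1, S5, C3, C4, C2, so the atoms that become bonded, N1 and C2, are its two ends.

As drawn, from left to right, this step is a [2,3] rearrangement of an allyl sulfilimine to an N-allyl sulfenamide.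

The product side of the drawing gives the changes. C2-N1 forms and C3-S5 breaks. C2-C4 and N1-S5 drop to single bonds, and C4-C3 rises to a double bond. In the product, N1 carries C2, S5 and the benzoyl group, S5 keeps its methyl group, and C3 is now the terminal methylene on C4.

The answer now needs energies and bond orders. Unless the sentence names something else, read every energy as electronic energy at B3LYP-D3(BJ)/def2-SVP in the gas phase and every barrier as measured from the minimum at the reactant end of the path. By bond order is meant the Wiberg bond order in the IAO basis, by charge the IAO charge.

C2-N1 and C3-S5 are the two bonds to look at along the climb. In the calculation, 26% into the stretch of the path in which the bonds change, the electronic energy at B3LYP-D3(BJ)/def2-SVP in the gas phase stands at 7.9 kcal/mol above the minimum at the reactant end of the path; C2-N1 is 2.65 Å long (bond order 0.08), C3-S5 is 2.18 Å long (0.61).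

How high is the barrier of this step? The calculation gives a barrier of 12.3 kcal/mol at B3LYP-D3(BJ)/def2-SVP in the gas phase, in electronic energy, above the minimum at the reactant end of the path. Beside it stands a barrier of 24.3 kcal/mol at ωB97M-V/def2-TZVP//B3LYP-D3(BJ)/def2-SVP in the gas phase, in electronic energy, above the minimum at the reactant end of the path.

Where does the transition state lie? 56% of the stretch of the path in which the bonds change lies before the transition state. In the computed path, early or late is judged here by the bond orders: on average the two forming and breaking bonds have come 47% of their way at the transition state (early under 40%, late over 60%), which makes it central; the place on the way, in per cent of the stretch, is a second measure.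

Do the two bonds change together or one after the other? Along the path C2-N1 lags behind C3-S5. Taken bond by bond, C3-S5 is half changed at 43% of the stretch of the path in which the bonds change, and C2-N1 is half changed at 70% of that stretch. Along the path the bonds change in one stage.

The atoms to look at again are N1, C2, C3 and S5. Then, 75% into the stretch of the path in which the bonds change, the electronic energy at B3LYP-D3(BJ)/def2-SVP in the gas phase stands at 8.9 kcal/mol above the minimum at the reactant end of the path; C2-N1 is 1.95 Å long (bond order 0.58), C3-S5 is 2.72 Å long (0.14).

The point at 75% of that stretch is not the path's end: its energy stands 29.2 kcal/mol above the minimum at the product end of the path. The step has a reaction energy of -20.3 kcal/mol at B3LYP-D3(BJ)/def2-SVP in the gas phase, in electronic energy, between the minima at the two ends of the path. A basis as small as def2-SVP describes oxidised sulfur poorly. With the geometries unchanged, a better level, ωB97M-V/def2-TZVP, gives this step a reaction energy of -13.5 kcal/mol.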